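The reaction as drawn, `CO[C:1](=[CH2:6])[CH2:4][O:2][C:7]#[N:9]>>CO[C:1]([CH2:6][N:9]=[C:7]=[O:2])=[CH2:4]`, has a methoxy group on C1, and C1 is bonded to two other carbons. One is C6, a methylene end joined to C1 by a double bond; the other is C4, a methylene group joined to C1 by a single bond. C4 bears O2, and O2 bears a cyano group, in which C7 is triple-bonded to N9. The step drawn here, read from left to right, is a [3,3]-sigmatropic rearrangement of an allylic cyanate or thiocyanate to an isocyanate or isothiocyanate. The atoms C6, C1, C4, O2, C7 and N9 make up an open chain in the reactant `[CH2:6]=[C:1]([CH2:4][O:2][C:7]#[N:9])OC`, with C6 and N9 at its two ends and the methoxy group as the one branch, on C1. The bond that forms joins those two ends: N9-C6 is new. O2-C4, the middle bond of the chain, breaks. At the saddle point these reacting atoms form a ring of six atoms. The product `CO[C:1]([CH2:6][N:9]=[C:7]=[O:2])=[CH2:4]` has C6 as a methylene group bonded to N9: C1-C6 drops to a single bond. C4-C1 rises to a double bond, and C4 is a methylene end with no bond to oxygen. C7-O2 rises to a double bond and N9-C7 goes from a triple bond to a double bond, so C7 stands between N9 and O2 with a double bond to each. C1 keeps its methoxy group, and C4 and C6 each keep their two hydrogens. Electronic energies in the gas phase, barriers from the reactant at its lowest located minimum; both levels on geometries from B3LYP-D3(BJ)/def2-SVP. The barrier of this step: 19.0 kcal/mol at B3LYP-D3(BJ)/def2-SVP; 23.9 kcal/mol at ωB97M-V/def2-TZVP; the move, +4.9 kcal/mol. Its class, 165 steps computed alike, has a median of +5.1 kcal/mol for that change, with eight of ten from +4.1 kcal/mol to +6.9 kcal/mol: this step lies inside that span. A next step of this class computed alike: its barrier at B3LYP-D3(BJ)/def2-SVP plus the class's median, give or take 1.8 kcal/mol, is what to expect at ωB97M-V/def2-TZVP: it held in eight of ten or more of these steps. On this step itself 19.0 kcal/mol with the median added gives 24.1 kcal/mol, 0.2 kcal/mol from the 23.9 kcal/mol at ωB97M-V/def2-TZVP: within that allowance.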